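Question: how high is the barrier for moving the hydroxyl group of `C[C:5](C)=[C:7](C)[C@@:6](C)(N)[OH:9]` from C6 to C5, and what does the transition state look like?

The forecaster could see the two drawn structures, the list of bonds that change, and the level and medium asked for. It could see no energy, no length and no bond order from the calculation. With labels the step is `C[C:5](C)=[C:7](C)[C@@:6](C)(N)[OH:9]>>C[C:5](C)([OH:9])/[C:7](C)=[C:6](/C)N`. In the reactant O9 stands on C6, a carbon that also carries the amino group and a methyl group and is joined to C7. C7 is double-bonded to C5, which carries two methyl groups. In the product `C/[C:6](N)=[C:7](\C)[C:5](C)(C)[OH:9]` the oxygen stands on C5, and the amino group now sits on a carbon of the double bond. C5-O9 forms and C6-O9 breaks. C7-C5 drops to a single bond, and C6-C7 rises to a double bond. The reacting atoms C5, C7, C6 and O9 form a ring of four atoms at the transition state.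

The forecaster reasoned that a shift through such a ring should be costly, since the migrating oxygen could not bond well to both ends at once. It expected the amino group to ease this, because the nitrogen lone pair could push electron density toward C6 as the oxygen leaves. The forecaster pictured the leaving group as hydroxide-like, and it pictured the positive character as spread over the carbon frame onto C5, where the two methyl groups should help to carry it. The forecaster concluded that the barrier would lie under that of an unassisted shift. The forecaster judged the product to be somewhat the more stable side, and it thought the bridging arrangement would look symmetric. The saddle point should therefore be central, with both partial carbon-oxygen bonds expected to be stretched and the breaking one expected to be the shorter of the two.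

Now the calculation, beginning with the geometry. The breaking bond starts with C6-O9 measuring 1.44 Å at the reactant end of the path. The optimised saddle point has C6-O9 measuring 2.39 Å at the transition state. For this bond, the forecast of 1.98 Å for C6-O9 is 0.41 Å shorter than the calculated value. The forming bond ends with C5-O9 measuring 1.45 Å at the product end of the path. On the way there the saddle point shows C5-O9 measuring 2.29 Å at the transition state. The forecast of 2.10 Å for C5-O9 is 0.19 Å shorter than the calculated value. The guess that the breaking bond would be the shorter of the two does not hold: C6-O9 is the longer at the saddle point.

How far have the two bonds come at that point? A convention is needed here: by bond order is meant the Wiberg bond order in the IAO basis, by charge the IAO charge, at B3LYP-D3(BJ)/def2-SVP. On that scale C6-O9 has covered 77% of the way to its product bond order at the transition state, while C5-O9 has covered 27% of the way to its product bond order. The carbon frame shows a bond order of 1.49 for C7-C5 and a bond order of 1.26 for C6-C7. As a mean, the two forming and breaking bonds have made 52% of their change in bond order on average. Concerning the place of the saddle point on the path: the blind forecast that the transition state would be central holds: the saddle point is central.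

The oxygen carries a charge of -0.55 e on O9 at the reactant end of the path and then a charge of -0.87 e on O9 at the transition state.

Last comes the energy, and its convention is stated once: what follows is electronic energy at ωB97M-V/def2-TZVP on geometries from B3LYP-D3(BJ)/def2-SVP in the gas phase wherever nothing else is named, with each barrier counted from the minimum at the reactant end of the path. The two ends of the path are separated by a -3.9 kcal/mol reaction energy in electronic energy between the minima at the two ends of the path at ωB97M-V/def2-TZVP//B3LYP-D3(BJ)/def2-SVP in the gas phase. A second functional on the same geometries yields a barrier in electronic energy above the minimum at the reactant end of the path at M06-2X/def2-TZVP//B3LYP-D3(BJ)/def2-SVP in the gas phase that comes to 59.6 kcal/mol. The answer to the question asked is a barrier in electronic energy above the minimum at the reactant end of the path at ωB97M-V/def2-TZVP//B3LYP-D3(BJ)/def2-SVP in the gas phase that comes to 56.3 kcal/mol. Set against this number, the blind forecast of 38.0 kcal/mol for the barrier in electronic energy above the minimum at the reactant end of the path at ωB97M-V/def2-TZVP//B3LYP-D3(BJ)/def2-SVP in the gas phase lies 18.3 kcal/mol under the calculated value.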